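`CCC[CH2:7][OH:5].C[C:9](C(F)F)=[O:1]`

The forecaster thought at once of the difluoromethyl group next to C9 when it saw `CCC[CH2:7][OH:5].C[C:9](C(F)F)=[O:1]>>CCC[CH:7]=[O:5].C[C@@H:9](C(F)F)[OH:1]`. As drawn, from left to right, this step is an uncatalysed transfer of two hydrogens from an alcohol to a carbonyl group. Read from left to right, the first molecule is a four-carbon chain ending in C7, which carries H7 and a hydroxyl group made of O5 and H5. The second molecule has C9 joined by a double bond to O1, and C9 also carries a methyl group and the difluoromethyl group. On the right-hand side, C7 is the carbon of an aldehyde group with O5 as its oxygen, and C9 bears the former H7, a hydroxyl group made of O1 and the former H5, the methyl group and the difluoromethyl group. Two hydrogens change partners: H7 passes from C7 to C9, and H5 passes from O5 to O1. So H7-C7 and O5-H5 break, while H7-C9 and H5-O1 form. C7-O5 rises to a double bond, and C9-O1 drops to a single bond.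

The forecaster reasoned that the strong inductive pull of the fluorinated group should make C9 markedly more electrophilic. It reasoned that the incoming hydride should then meet a lower barrier than at an ordinary dialkyl ketone. The forecaster argued that a neutral exchange with no metal or acid to organise the ring and polarise the carbonyl group should still be hard to pass, and that the fluorinated group would only bring the barrier down from even greater heights. The forecaster pictured the hydride near the midpoint of its passage, which should leave H7-C7 clearly stretched. The forecaster expected the proton moving between the two oxygens to run slightly ahead, with the forming H5-O1 already fairly short. The forecaster argued that the group should destabilise the ketone relative to the alcohol it becomes, so the exchange should be exothermic. Any pull toward the reactant side should stay weak. The forecaster concluded that both transfers should stand near their midpoints and that the transition state should be central.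

The calculation now takes over, bond by bond, beginning with the names of the two molecules: partner A is `CCC[CH2:7][OH:5]`, which bears H7, H5, O5 and C7, and partner B is `C[C:9](=[O:1])C(F)F`, which bears O1 and C9. The saddle point has a single imaginary frequency of 1443i cm-1, and the path has a single stage. On the alcohol carbon, the calculation has H7-C7 measuring 1.11 Å at the reactant end of the path and then H7-C7 measuring 1.35 Å at the transition state. The forecast of 1.35 Å for H7-C7 turned out exactly right, which counts as a hit. On the carbonyl oxygen, the optimised structure has H5-O1 measuring 1.22 Å, set against H5-O1 measuring 0.98 Å at the product end of the path. The blind forecast of 1.25 Å for H5-O1 at the transition state turned out 0.03 Å too long, which counts as a hit. The remaining two bonds of the exchange stand at H7-C9 measuring 1.33 Å and O5-H5 measuring 1.16 Å.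

Bond orders put the question of progress in another form, and the bond orders are of Wiberg's kind, in the IAO basis and the charges are IAO charges, at B3LYP-D3(BJ)/def2-SVP. For the two bonds that break, the bond order of H7-C7 at the transition state, 0.46, and that of O5-H5, 0.47, are about the same. The two bonds that form carry an H7-C9 bond order of 0.46 at the transition state and an H5-O1 bond order of 0.41. The two carbon-oxygen bonds stand at a C7-O5 bond order of 1.30 and a C9-O1 bond order of 1.30. On average the four forming and breaking bonds stand at 49% of their change in bond order. H7-C9, H5-O1, H7-C7 and O5-H5 are about equally far along at the transition state. The blind forecast that the transition state would be central holds: this is a central transition state.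

The motion across the saddle point can be divided up as well: H5-O1 makes up 32% of the stretching of the four forming and breaking bonds in the imaginary mode, and O5-H5 makes up 29% of the stretching of the four forming and breaking bonds in the imaginary mode. On the carbon side, H7-C9 makes up 20% of the stretching of the four forming and breaking bonds in the imaginary mode, and H7-C7 makes up 20% of the stretching of the four forming and breaking bonds in the imaginary mode.

The frontier orbitals describe what each molecule brings to the encounter. The calculation places the HOMO of partner A at -7.2 eV at B3LYP-D3(BJ)/def2-SVP and the LUMO of partner B at -1.4 eV at B3LYP-D3(BJ)/def2-SVP. The gap from the HOMO of partner B to the LUMO of partner A at B3LYP-D3(BJ)/def2-SVP, 8.9 eV, is larger than the gap from the HOMO of partner A to the LUMO of partner B at B3LYP-D3(BJ)/def2-SVP, 5.8 eV. The flow of charge runs the same way: partner A has given up 0.24 e of charge at the transition state, and partner B has taken up 0.24 e of charge at the transition state.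

Energies enter at this point, and unless something else is named, barriers are counted from the separated molecules and given in electronic energy, in the gas phase, at ωB97M-V/def2-TZVP//B3LYP-D3(BJ)/def2-SVP. Reshaping the two molecules has its price: the electronic distortion energy of partner B at B3LYP-D3(BJ)/def2-SVP in the gas phase, 16.4 kcal/mol, is smaller than that of partner A, 44.1 kcal/mol. The 44.1 kcal/mol of electronic energy to distort partner A, the 16.4 kcal/mol of electronic energy to distort partner B and the electronic interaction energy of -42.7 kcal/mol between them add up to the barrier of 17.8 kcal/mol in electronic energy above the separated molecules at B3LYP-D3(BJ)/def2-SVP in the gas phase. Across the whole step, the calculation arrives at a reaction energy of -4.5 kcal/mol in electronic energy between the separate, relaxed molecules of the two sides at ωB97M-V/def2-TZVP//B3LYP-D3(BJ)/def2-SVP in the gas phase. A continuum medium can be tried on the saddle point too: at B3LYP-D3(BJ)/def2-SVP, in electronic energy, a conductor-like polarizable continuum model of acetonitrile in place of the gas phase raises the barrier, counted from the separated molecules, by 1.5 kcal/mol. At B3LYP-D3(BJ)/def2-SVP, in electronic energy, the SMD (solvation model based on density) continuum model of toluene in place of the gas phase moves the barrier, counted from the separated molecules, by 0.8 kcal/mol: the two values count as about the same. The remaining question is the height of the barrier across the methods. With the saddle point and the minima on both sides kept as optimised at B3LYP-D3(BJ)/def2-SVP, the barrier in electronic energy above the separated molecules in the gas phase comes to 17.8 kcal/mol at B3LYP-D3(BJ)/def2-SVP, 22.9 kcal/mol at B3LYP-D3(BJ)/def2-TZVP, 25.2 kcal/mol at M06-2X/def2-TZVP, 21.1 kcal/mol at ωB97X-D/def2-SVP and 26.5 kcal/mol at ωB97M-V/def2-TZVP. The blind forecast of 32.0 kcal/mol for the barrier in electronic energy above the separated molecules at ωB97M-V/def2-TZVP//B3LYP-D3(BJ)/def2-SVP in the gas phase turned out 5.5 kcal/mol too high.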